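The forecaster thought this pairing unfavourable the moment it saw the structures on our board: `CC(=O)/[CH:8]=[CH:4]/[CH:9]=[CH2:7].c1coc(C[CH:5]=[O:3])c1>>CC(=O)[C@H:8]1[CH:4]=[CH:9][CH2:7][C@H:5](Cc2ccco2)[O:3]1`. The step drawn here, read from left to right, is a hetero-Diels-Alder reaction of a diene with a heterodienophile. Let us keep the drawing in view and read it slowly. Partner A is `[CH2:7]=[CH:9]/[CH:4]=[CH:8]/C(C)=O`, which bears C4, C7, C8 and C9, and partner B is `[O:3]=[CH:5]Cc1ccco1`, which bears O3 and C5. The acetyl group stands on C8, at one end of the four-carbon chain, and the methylene end of that chain is C7. The aldehyde carbon C5 carries the furylmethyl group, and O3 is the aldehyde oxygen. Going round the product, we count a ring of six atoms: O3, C5, C7, C9, C4 and C8. Two bonds form, C7-C5 and C8-O3. C7-C9 and C4-C8 each drop to a single bond, C9-C4 rises to a double bond, and C5-O3 drops to a single bond.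

Now let us follow the forecaster's argument at the board. The forecaster reasoned that the acetyl group would withdraw electron density from the diene. It reasoned that the aldehyde carbonyl would be electron-poor as well. Neither partner would then suit the other, and that should make for a high barrier. The forecaster judged that C5 would be the electrophilic centre and mistook C7 for the most nucleophilic end of the diene, though the acetyl group makes C7 its electrophilic end. C7-C5 was expected to be fairly advanced at the saddle point. The forecaster reasoned that C8-O3 should stay long, wrongly supposing that oxygen would be a poor nucleophile toward a carbon already depleted by the acetyl group; depletion makes a carbon more open to a nucleophile, and here it falls mainly on C4 and C7. The forecaster concluded that the saddle point would be central overall.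

Now we turn to the calculation. Here the level is ωB97M-V/def2-TZVP//B3LYP-D3(BJ)/def2-SVP in the gas phase, energies are told in electronic energy and a barrier is measured from the separated molecules, save where something else is named. For the climb to the saddle point we have a barrier of 24.2 kcal/mol at ωB97M-V/def2-TZVP//B3LYP-D3(BJ)/def2-SVP in the gas phase, in electronic energy, above the separated molecules. The blind forecast of 30.0 kcal/mol for the barrier in electronic energy above the separated molecules at ωB97M-V/def2-TZVP//B3LYP-D3(BJ)/def2-SVP in the gas phase was 5.8 kcal/mol too high. Across the whole step we write down a -26.5 kcal/mol reaction energy at ωB97M-V/def2-TZVP//B3LYP-D3(BJ)/def2-SVP in the gas phase, in electronic energy, between the separate, relaxed molecules of the two sides. The saddle point itself is exo, with the acetyl carbonyl group s-cis to the reacting double bond beside it, and it has a single imaginary frequency of 580i cm-1. On the shape of the path, the path has a single stage. Of the stretching of the two forming bonds in the imaginary mode, C7-C5 makes up 75%.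

Let us put the distances on the board, beginning with the carbon-carbon bond, which has C7-C5 measuring 2.00 Å at the transition state. The forecast of 2.02 Å for C7-C5 was 0.02 Å too long, which counts as a hit. Next we write the carbon-oxygen bond, with C8-O3 measuring 2.07 Å. The forecast of 2.50 Å for C8-O3 was 0.43 Å too long. The closed ring has C7-C5 measuring 1.54 Å at the product end of the path and C8-O3 measuring 1.42 Å.

How far have the bonds come at the saddle point? Charges are IAO charges and bond orders are Wiberg bond orders in the IAO basis, at B3LYP-D3(BJ)/def2-SVP. For the two forming bonds we note a bond order of 0.51 for C7-C5 at the transition state and a bond order of 0.33 for C8-O3. Along the carbon chain we note a bond order of 1.44 for C9-C4, a bond order of 1.38 for C7-C9 and a bond order of 1.43 for C4-C8. The aldehyde carbonyl shows a bond order of 1.42 for C5-O3. Between the partners, partner A has given up 0.21 e of charge at the transition state, and partner B has taken up 0.21 e of charge at the transition state. On the forming bonds, C7-C5 stands at 51% of its change in bond order at the transition state, and C8-O3 stands at 35% of its change in bond order. The two forming bonds have made 43% of their change in bond order on average, with a synchronicity of 0.81 at the transition state. The blind forecast that the transition state would be central holds: the saddle point is central.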